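Which bonds change, and between which atoms, in the step `C[Si](C)(C)C[C:3]1=[CH:1][CH:4]=[CH:6][C@H:2]1[SiH3:5]>>C[Si](C)(C)C[C@:3]1([SiH3:5])[CH:1]=[CH:4][CH:6]=[CH:2]1`, and how high is its barrier? As drawn on the left, C2 is the one saturated carbon of a five-membered ring: it bears the silyl group through Si5, carries one hydrogen, and is bonded to C3 and C6. Its ring neighbour C3 carries a trimethylsilylmethyl group and no hydrogen. C1, C4 and C6 each bear one hydrogen and no other substituent. The step drawn here, read from left to right, is a [1,5]-sigmatropic shift of a silyl group around a cyclopentadiene ring.

The reactant `C[Si](C)(C)C[C:3]1=[CH:1][CH:4]=[CH:6][C@H:2]1[SiH3:5]` has two ring double bonds, C3-C1 and C4-C6, linked through the single bond C1-C4. The two reacting carbons for silicon are C2 and C3, which are directly bonded to each other, and that bond stays single on both sides of the step. Si5-C2 breaks and Si5-C3 forms, one bond lost and one made. The silyl group keeps its three hydrogens, and every ring hydrogen stays on its carbon. The trimethylsilylmethyl group also stays where it is, on C3. In the ring, C3-C1 drops to a single bond and C4-C6 drops to a single bond, while C1-C4 rises to a double bond and C2-C6 rises to a double bond. The ring keeps its five atoms. In the product `C[Si](C)(C)C[C:3]1([SiH3:5])[CH:1]=[CH:4][CH:6]=[CH:2]1`, C3 is the saturated ring carbon and bears the silyl group and the trimethylsilylmethyl group, and C2 is now an alkene carbon with its one hydrogen.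

Counted from the reactant at its lowest located minimum: electronic energies, gas phase, geometries from B3LYP-D3(BJ)/def2-SVP throughout. From B3LYP-D3(BJ)/def2-SVP to B3LYP-D3(BJ)/def2-TZVP this step's barrier goes from 14.9 kcal/mol to 15.0 kcal/mol: by +0.1 kcal/mol. Of its class 212 steps are computed alike: for them that move has a median of -0.1 kcal/mol, and eight of ten lie between -0.5 kcal/mol and +0.3 kcal/mol: this step lies inside that span. A small median move, -0.1 kcal/mol: on a next step of this class computed alike allow for 0.4 kcal/mol around the barrier at B3LYP-D3(BJ)/def2-SVP with the median added: so near the sum came to the barrier at B3LYP-D3(BJ)/def2-TZVP in eight of ten or more of these steps. For this step the sum is 14.8 kcal/mol and the barrier at B3LYP-D3(BJ)/def2-TZVP 15.0 kcal/mol: 0.2 kcal/mol apart, within the allowance.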